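What happens when this substituted ketene meets this aldehyde, which bonds change, and how high is the barrier?

Start with the groups on and next to the reacting atoms in the drawing, `CO[C:6](C)=[C:9]=O.COC(=O)[CH:2]=[O:7]>>COC(=O)[C@H:2]1[C@:6](C)(OC)[C:9](=O)[O:7]1`. On the left stands the ketene. Its C6 carries a methoxy group and a methyl group, and C6 is doubly bonded to C9, which in turn is doubly bonded to its own oxygen. So C9 has two double bonds and no other substituent. The second molecule is an aldehyde: C2 carries one hydrogen and is doubly bonded to O7. A methyl ester group stands next to that double bond, with its carbonyl carbon bonded directly to C2.

Now look at the right-hand side. Every atom of both molecules stands in the product, which is a lactone with a four-membered ring of three carbons and one oxygen. Going round that ring, you meet C2, C6, C9 and O7. So two new bonds must form, C6-C2 and C9-O7. C6-C9 drops to a single bond, and C2-O7 drops to a single bond. C9 keeps its own oxygen as a carbonyl group, so the carbon that carried two double bonds ends with one. C2 and C6 each carry four different groups, and the drawing gives each a defined configuration. How high the path runs between these two drawings is the next question.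

Each number in a solvent rests on single points at the gas-phase geometries, in electronic energy at B3LYP-D3(BJ)/def2-SVP, and is set against the gas phase; the barrier is counted from the complex of the two partners; up to 0.5 kcal/mol counts as about the same. In the calculation this step has a barrier of 18.8 kcal/mol in the gas phase. The methoxy group and the methyl group stay on C6 in the drawn product. In the conductor-like model acetonitrile lowers the barrier by 0.9 kcal/mol and toluene lowers it by 0.5 kcal/mol: the second counts as about the same as in the gas phase. The ester group stays on C2 as drawn. In SMD acetonitrile lowers the barrier by 0.7 kcal/mol and toluene lowers it by 0.4 kcal/mol: the second counts as about the same as in the gas phase. The conductor-like model and SMD lie within 0.5 kcal/mol of each other in the barrier, for each solvent. Charges are IAO charges. The labelled atoms are the ketene carbons C6 and C9 and the aldehyde atoms C2 and O7; C6-C2 and C9-O7 form at them, C6-C9 drops to a single bond and C2-O7 drops to a single bond. At the transition state the labelled atoms bear 0.14 e more charge, signs aside, than at the reactant end of the path. Of every 100 steps computed alike whose labelled atoms bear over 0.10 e more charge, signs aside, at the transition state, acetonitrile in the conductor-like model lowers the barrier in 64, leaves it about the same in 21 and raises it in 15: this step is one of the 64 with the lower barrier; in SMD acetonitrile lowers this step's barrier.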